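`O=[N+]([O-])c1cccc([N:7]=[N+:1]=[N-:8])c1.CS(=O)(=O)[C:9]#[N:5]`

Question: N7-C9 and N8-N5 are the bonds that have to be made in `O=[N+]([O-])c1cccc([N:7]=[N+:1]=[N-:8])c1.CS(=O)(=O)[C:9]#[N:5]>>CS(=O)(=O)[c:9]1[n:7](-c2cccc([N+](=O)[O-])c2)[n:1][n:8][n:5]1`, and no bond is drawn as broken; what does each molecule contribute to them, and what does the new ring carry?

The step drawn here, read from left to right, is a 1,3-dipolar cycloaddition of an organic azide to a cyano group.

The azide is meta-nitrophenyl azide. Its chain of three nitrogens starts at N7, which is bonded to a carbon of the benzene ring. N1 is the middle nitrogen, with a formal positive charge, and N8 is the terminal nitrogen, with a formal negative charge. The nitro group stands meta to N7 on the benzene ring. The partner is methanesulfonyl cyanide. C9 is the cyano carbon; it is bonded to the sulfur of the methylsulfonyl group and joined by a triple bond to N5, a terminal nitrogen with no substituent. The azide chain reacts at its two ends, N7 and N8, and the cyano group at both of its atoms, C9 and N5; the middle nitrogen N1 takes no new bond. C9-N5, a triple bond in the cyano group, and N1-N8, drawn double in the azide, both end as bonds within the ring. The new ring is a tetrazole of five members, one carbon and four nitrogens, in the sequence C9, N7, N1, N8, N5. C9 now bears the methylsulfonyl group and N7 the meta-nitrophenyl group, on neighbouring ring atoms; N1, N8 and N5 bear no substituent, and the drawing shows no formal charge on N1 or N8.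

Both barriers start from the separated molecules; B3LYP-D3(BJ)/def2-SVP is the level of geometries, harmonic frequencies and energies alike; the gases are ideal, 1 atm each, 298.15 K; in this class two molecules meet at the saddle point. To reach a free energy of activation the electronic barrier is corrected for zero-point energy, for thermal enthalpy and, through minus the temperature times its change, for entropy. This step's barrier goes from 9.6 kcal/mol in electronic energy to 23.6 kcal/mol in free energy: by +14.0 kcal/mol. At the saddle point the two partners travel and tumble as one body; the free motion that is lost shows in the entropy term, +13.5 kcal/mol by itself. A median correction of +13.6 kcal/mol comes from 31 counted steps of the class; the range +12.8 kcal/mol to +14.3 kcal/mol covers four of five; the step told here lies inside that range. The electronic barrier of a further step, raised by 13.6 kcal/mol, estimates the barrier in free energy; the margin, 0.8 kcal/mol, was enough for at least four in five counted steps. For this step the sum is 23.2 kcal/mol, the computed barrier 23.6 kcal/mol: a gap of 0.4 kcal/mol, inside the margin. B3LYP-D3(BJ)/def2-SVP puts this step's electronic barrier too low: on the same geometries ωB97M-V/def2-TZVP gives 17.7 kcal/mol.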